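Which bonds change between the labelled atoms in the step `O=[C:8]1[CH:4]=[CH:6][C@@:3]1(F)c1ccco1>>O=[C:8]=[CH:4]/[CH:6]=[C:3](/F)c1ccco1`, and what barrier does the calculation give for it?

The fluorine and a furan ring both sit on C3, the furan joined through the ring carbon next to its oxygen. C3 carries no hydrogen, its two remaining bonds run to C8 and C6, and it is drawn as a stereocentre. C8 is a carbonyl carbon, doubly bonded to its oxygen. C6 bears one hydrogen and is doubly bonded to C4, which also bears one hydrogen and is singly bonded to C8. The ring of the reactant is four-membered and all carbon, and the furan ring stands outside it as a substituent. The step drawn here, read from left to right, is an electrocyclic ring opening of a cyclobutenone to a vinylketene.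

One bond breaks and none forms. C8-C3 breaks, and the ring is open. C8-C4 rises to a double bond. C6-C3 rises to a double bond. C4-C6 drops to a single bond. The fluorine and the furan ring stay on C3, the oxygen stays on C8, and the bonds of the furan ring are drawn alike on both sides of the arrow. What is new in `O=[C:8]=[CH:4]/[CH:6]=[C:3](/F)c1ccco1` is an open chain ending in a ketene, with C8 bearing the oxygen and C4 through two double bonds. C3, no longer a stereocentre, is an alkene carbon, drawn with the fluorine trans to C4 across C6-C3.

Geometries from B3LYP-D3(BJ)/def2-SVP; on them electronic energies in the gas phase, barriers from the minimum at the reactant end of the path. +4.8 kcal/mol: by so much this step's barrier moves from B3LYP-D3(BJ)/def2-SVP, 21.3 kcal/mol, to ωB97M-V/def2-TZVP, 26.1 kcal/mol. The class's own record, 95 steps computed alike: a median move of +4.1 kcal/mol, eight of ten from +2.9 kcal/mol to +5.1 kcal/mol: this step lies inside that span. The barrier at B3LYP-D3(BJ)/def2-SVP with the class's median added came within 1.2 kcal/mol of the barrier at ωB97M-V/def2-TZVP in eight of ten or more of these steps: allow for as much on a next step of the class. For this step too the sum came within the allowance: 25.4 kcal/mol, 0.7 kcal/mol from its barrier at ωB97M-V/def2-TZVP; without the median added the miss is 4.8 kcal/mol; this step is one of the 95 steps counted.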